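`N#CC[N:8]=[N+:9]=[N-:1].C[C:6]#[C:4]c1ccoc1`

Five atoms make up the ring in which the bonds change: the three nitrogens N8, N9 and N1, and the two carbons C4 and C6. As drawn, the reaction is `N#CC[N:8]=[N+:9]=[N-:1].C[C:6]#[C:4]c1ccoc1>>C[c:6]1[n:1][n:9][n:8](CC#N)[c:4]1-c1ccoc1`. The step drawn here, read from left to right, is a 1,3-dipolar cycloaddition of an azide to an alkyne.

Read the partners atom by atom. In `N#CC[N:8]=[N+:9]=[N-:1]` the chain runs from N8 through N9 to N1. N8 carries the methylene group that bears the cyano group, N9 carries the formal positive charge, and N1, at the open end of the chain, carries the formal negative charge. In `C[C:6]#[C:4]c1ccoc1` a triple bond joins C4 and C6; C4 carries the furan ring and C6 the methyl group. Every atom of the cyano group, the methyl group and the furan ring stands outside the labelled set.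

The drawing fixes which atoms meet. In `C[c:6]1[n:1][n:9][n:8](CC#N)[c:4]1-c1ccoc1` N8 is bonded to C4 and N1 to C6, so two bonds form, N8-C4 and N1-C6. Each end of the nitrogen chain meets one end of the triple bond, and no bond is drawn as broken. The cyano-bearing group and the furan ring now stand on neighbouring ring atoms, N8 and C4.

Two conventions serve for all that comes next. Unless the sentence names something else, read every energy as electronic energy at B3LYP-D3(BJ)/def2-SVP in the gas phase and every barrier as measured from the complex of the two partners. In the same way, by bond order is meant the Wiberg bond order in the IAO basis, by charge the IAO charge.

Now to the path itself, from the reactant end onward. The path has a single stage. Where along it does the transition state lie? The transition state comes at 27% of the stretch of the path in which the bonds change.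

The atoms to watch in this part of the path are N8 and C4 on the one side, N1 and C6 on the other. 26% into the stretch of the path in which the bonds change, the electronic energy at B3LYP-D3(BJ)/def2-SVP in the gas phase stands at 21.2 kcal/mol above the complex of the two partners; N8-C4 is 2.26 Å long (bond order 0.23), N1-C6 is 2.17 Å long (0.29).

How high is the climb to the transition state? In the calculation the step has a barrier of 21.2 kcal/mol in electronic energy above the complex of the two partners at B3LYP-D3(BJ)/def2-SVP in the gas phase. Beside it stands a barrier of 24.9 kcal/mol in electronic energy above the complex of the two partners at ωB97M-V/def2-TZVP//B3LYP-D3(BJ)/def2-SVP in the gas phase.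

How far have the two forming bonds come at the transition state? The two forming bonds have made 21% of their change in bond order at the transition state, on average: by that measure (under 40% early, over 60% late) it is early; where it lies on the way, in per cent of the stretch, is another measure.

What do N8-C4 and N1-C6 look like towards the close of the stretch in which they change? 97% into the stretch of the path in which the bonds change, the electronic energy at B3LYP-D3(BJ)/def2-SVP in the gas phase stands at 47.5 kcal/mol below the complex of the two partners; N8-C4 is 1.45 Å long (bond order 1.13), N1-C6 is 1.40 Å long (1.25). From the point at 97% of that stretch the energy has 16.3 kcal/mol yet to fall to the minimum at the product end of the path. The step has a reaction energy that comes to -63.8 kcal/mol in electronic energy between the minima at the two ends of the path at B3LYP-D3(BJ)/def2-SVP in the gas phase.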